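As drawn in `COC(=O)N[C:9](COC/[CH:7]=[CH:4]/[CH:8]=[CH2:5])=[CH2:6]>>COC(=O)N[C@:9]12COC[C@H:7]1[CH:4]=[CH:8][CH2:5][CH2:6]2`, the nitrogen of a methyl carbamate group sits directly on C9, and that nitrogen still bears its hydrogen. As drawn, from left to right, this step is an intramolecular Diels-Alder reaction. C9 is joined by a double bond to C6, a methylene end with no substituent, so both substituents of this alkene stand on one carbon. The second substituent on C9 is a methylene group leading to an ether oxygen, and a further methylene group links that oxygen to C7. This chain of three atoms is the tether between the alkene and the diene, and the reactant contains no ring. The diene runs through C7, C4, C8 and C5, with double bonds C4-C7 and C5-C8 joined by the single bond C8-C4; the double bond C4-C7 is drawn trans. C7 carries the tether and one hydrogen, C4 and C8 carry one hydrogen each, and C5 is the other methylene end. Two bonds form: C5-C6 joins the two methylene ends, and C7-C9 joins the two tethered carbons. C4-C7, C5-C8 and C6-C9 each drop to a single bond, while C8-C4 rises to a double bond. The product has a new six-membered carbocycle holding one double bond, and a new five-membered ring containing the ether oxygen; the two rings share C7-C9. C9 now bears the carbamate nitrogen and three ring carbons, and C7 keeps its hydrogen. Gas phase, electronic energies, barriers from the reactant at its lowest located minimum; the geometries come from B3LYP-D3(BJ)/def2-SVP. At B3LYP-D3(BJ)/def2-SVP this step's barrier is 20.3 kcal/mol, at B3LYP-D3(BJ)/def2-TZVP 23.0 kcal/mol: a move by +2.7 kcal/mol. Its class, 329 steps computed alike, has a median of +2.9 kcal/mol for that change, with eight of ten from +1.6 kcal/mol to +4.2 kcal/mol: this step lies inside that span. What to allow for on a next step of this class computed alike: 1.3 kcal/mol around the barrier at B3LYP-D3(BJ)/def2-SVP with the class's median added, as in eight of ten or more of these steps. For this step too the sum came within the allowance: 23.2 kcal/mol, 0.2 kcal/mol from its barrier at B3LYP-D3(BJ)/def2-TZVP.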